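B: Given `c1ccc([C:7]2=[N:8][C@@H:1](c3ccccn3)[CH2:9]2)cc1>>c1ccc([C:7](/[N:8]=[CH:1]/c2ccccn2)=[CH2:9])cc1`, how high is the climb to the saddle point?

A: Start with the drawing. The reactant holds a four-membered ring with one carbon-nitrogen double bond in it. C7 carries the phenyl group, C1 carries a pyridine ring and one hydrogen, and C9 is a methylene.

B: And on the right?

A: The ring is gone, and C9-C1 breaks. C9-C7 rises to a double bond, N8-C1 rises to a double bond, and C7-N8 drops to a single bond. The step drawn here, read from left to right, is a four-electron ring opening of a 1-azetine.

B: How long is the breaking bond when the path crests?

A: The optimised structures have C9-C1 at 1.56 Å at the reactant end of the path and C9-C1 at 2.10 Å at the transition state.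

B: And how far along is the bonding there?

A: The bond orders are of Wiberg's kind, in the IAO basis and the charges are IAO charges, at B3LYP-D3(BJ)/def2-SVP. The saddle point shows a bond order of 0.55 for C9-C1 at the transition state and a bond order of 1.52 for C7-N8. For the other two bonds it shows a bond order of 1.28 for C9-C7 and a bond order of 1.29 for N8-C1. C9-C1 has made 46% of its change in bond order, and the saddle point is central.

B: Does the path pause anywhere on the way?

A: Along the path the bonds change in one stage.

B: Do the two ends of the breaking bond pick up charge?

A: The reactant has C9 with a charge of -0.29 e at the reactant end of the path and C1 with a charge of 0.01 e. The saddle point has C9 with a charge of -0.34 e at the transition state and C1 with a charge of 0.04 e.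

B: Now the height.

A: For the energies, what follows is enthalpy at ωB97X-D/def2-TZVP on geometries from B3LYP-D3(BJ)/def2-SVP in the gas phase wherever nothing else is named, with each barrier counted from the minimum at the reactant end of the path. The climb comes out as a 31.8 kcal/mol barrier in enthalpy above the minimum at the reactant end of the path at ωB97X-D/def2-TZVP//B3LYP-D3(BJ)/def2-SVP in the gas phase.

B: Where does the step end?

A: It ends with a -1.5 kcal/mol reaction energy in enthalpy between the minima at the two ends of the path at ωB97X-D/def2-TZVP//B3LYP-D3(BJ)/def2-SVP in the gas phase.

B: Does a continuum solvent move the barrier?

A: Going from the gas phase to the SMD (solvation model based on density) continuum model of acetonitrile at B3LYP-D3(BJ)/def2-SVP, in electronic energy, moves the barrier, counted from the reactant at its lowest located minimum, by 1.0 kcal/mol, which counts as about the same.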